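`Cc1on[c:1]([NH:4][C:7](=[O:2])[C:5](c2cn(Cc3ccc(Cl)cc3)c3ccccc23)=[O:3])[cH:8]1`

Starting at the chlorobenzene ring, a methylene leads to the indole nitrogen. The far carbon of the indole's pyrrole ring carries keto carbon C5, which holds O3. C5 is bonded to C7, which bears O2 and N4, and N4 carries H4 and C1. C1 belongs to the isoxazole ring, which also has a methyl group and the ring hydrogen on C8. The bond that turns is C7-N4. What happens here is a rotation around the carbon-nitrogen bond in an N-aryl amide. H4 and C1 trade places: H4 is on the side of O2 in the first minimum, C1 in the second minimum. The origin of energies and structures is OrbMol v2, a neural network potential. The forecast here worked from the drawing alone.

The forecaster began with the sides of the amide: at the start C1 sat on the side of keto carbon C5, a crowded arrangement in which the ring pressed on the ketoindole arm, and the usual form lay at the far end, which made the motion look downhill. Several things seemed to favour that end form: crowding eased, H4 could reach O3 in a weak contact, and the ring hydrogen on C8 could touch O2 while the ring stayed in the amide plane and kept its conjugation. The start, by contrast, probably twisted its ring and keto arm and fitted the neighbouring carbonyl dipoles poorly, which pushed the gap beyond that of a plain anilide. The barrier, the forecaster reasoned, came from breaking the donation of the N4 lone pair into the C7-O2 carbonyl. The electron-poor keto neighbour was thought to raise that cost and the electron-withdrawing isoxazole to lower it, and these effects seemed to cancel, leaving the price of a simple secondary amide counted from the end form, minus the gap between the minima when counted from the start. At the saddle, with the lone pair out of conjugation, C7-N4 was pictured stretching almost to a single bond.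

Now for what the calculation found. The scale is gas-phase electronic energy, from the starting minimum, if nothing else is said. The end lies 8.1 kcal/mol below the start in electronic energy. In free energy at 298 K the end lies at -7.6 kcal/mol against the start. The climb from the first minimum costs a 15.7 kcal/mol barrier in electronic energy. A single initial conformer stands behind the barrier. The thermal treatment gives 15.3 kcal/mol as the free energy of activation at 298 K (Grimme's treatment of low modes). The second minimum faces a barrier of 23.8 kcal/mol in electronic energy for the way back. The guess for the barrier in electronic energy, 12.5 kcal/mol, was 3.2 kcal/mol too low. The forecast of -5.5 kcal/mol for the end minus the start in electronic energy came out 2.6 kcal/mol too high.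

On to the geometry. In the first minimum the torsion O2-C7-N4-H4 is about 10°, at the transition state 70°, in the second minimum about 180°. In the first minimum the torsion angle O2-C7-N4-C1 is about -170°, at the saddle point -58°, in the second minimum about 0°. At the saddle point H4 and C1 straddle the carbonyl plane and lean toward O2. Only one of the two ways over the top was followed. C7-N4 is 1.36 Å in the first minimum, 1.44 Å in the transition structure and 1.35 Å in the second minimum. The guess for the axis at the saddle point, 1.43 Å, came out 0.01 Å too short. The total of the bond angles around N4 is 360° in the first minimum, about 340° at the transition state and 360° in the second minimum. C7-C5 moves from 1.54 Å in the first minimum to 1.54 Å in the transition structure and to 1.55 Å in the second minimum. A turn about C1-N4 comes with the motion, and in the first minimum the departure from flat about C1-N4 is about 25°, at the transition state about 50°, in the second minimum about 0°. A turn about C7-C5 comes with the motion, and the twist about C7-C5 (zero when flat) goes from about 45° in the first minimum to about 40° at the saddle and to about 0° in the second minimum. The contact H4···O3 is 3.8 Å in the first minimum, 3.6 Å at the transition state and 2.1 Å in the second minimum. The potential imitates ωB97M-V/def2-TZVPD.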